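Start with the groups on the reacting atoms, which you can read straight off the drawing: `C[C:3]#[CH:9].Fc1c(F)c(F)c([S:4][OH:2])c(F)c1F>>C/[CH:3]=[CH:9]/[S@:4](c1c(F)c(F)c(F)c(F)c1F)=[O:2]`. The step drawn here, read from left to right, is a syn addition of a sulfenic acid to an alkyne over five centres, giving the vinyl sulfoxide. What are the molecules on the left? One is propyne, `[CH:9]#[C:3]C`, an alkyne of three carbons: C9 is the end carbon and carries one hydrogen, and C3, its partner in the triple bond, carries a methyl group. The other is the sulfenic acid `[OH:2][S:4]c1c(F)c(F)c(F)c(F)c1F`. Its sulfur, S4, is bonded to the oxygen O2, which holds H2, and to a pentafluorophenyl ring. That ring has six carbons, five of them with fluorine and the sixth with the sulfur. And on the right? You find one molecule, the vinyl sulfoxide `C/[CH:3]=[CH:9]/[S@@:4](=[O:2])c1c(F)c(F)c(F)c(F)c1F`. Does any atom leave? None does: every atom of the two reactants stands in the one product. Which bonds are new? C3-H2 forms, and C9-S4 forms. Which bond is gone? O2-H2 breaks, as H2 passes from O2 to C3. C3-C9, drawn triple on the left, is drawn double on the right, and the sulfur-oxygen bond, drawn single on the left, is also drawn double on the right. What sits on the two alkene carbons now? C3 carries the methyl group and the former H2, while C9 carries its hydrogen and S4. In the drawing, the methyl group and the sulfur stand trans across that double bond. S4 now bears O2, the ring and C9, and it is drawn as a stereocentre. The comparison is of electronic energies in the gas phase; the two levels differ in how the energy is computed, not in the structures: the geometries are those of B3LYP-D3(BJ)/def2-SVP; a reaction energy is the difference between the separate, relaxed molecules of the two sides. This step's reaction energy is -20.4 kcal/mol at B3LYP-D3(BJ)/def2-SVP and -24.6 kcal/mol at ωB97M-V/def2-TZVP: the reaction energy shifts by -4.2 kcal/mol. Among the 289 steps counted for this class, the median shift is -4.4 kcal/mol and eight of ten fall between -5.1 kcal/mol and -2.8 kcal/mol; this step, one of those counted, lies inside that span. With a further step of this class in hand, take 4.4 kcal/mol off its reaction energy at B3LYP-D3(BJ)/def2-SVP to estimate the one at ωB97M-V/def2-TZVP, with a margin of 1.6 kcal/mol, that span's farthest reach from its median; it is the shift's spread that the margin measures: how near either level comes to the true value is another matter. This step by the rule: -20.4 kcal/mol less 4.4 kcal/mol comes to -24.8 kcal/mol, against -24.6 kcal/mol at ωB97M-V/def2-TZVP, 0.2 kcal/mol away, inside the margin.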